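Student: How far is the barrier of `C=[C:5](O[CH3:3])[O:7]N>>C=[C:5]1O[CH2:3]1.N[OH:7]` corrected, and what margin do I keep for a further step of its kind?

Tutor: The bonds that have to form are C3-C5 and O7-H3, and the bonds that have to break are C3-H3 and C5-O7. Sorted by what happens to the bonds, this step stands with steps that start from one molecule, from two public data sets, recomputed at one level, in which likewise a carbon-carbon bond forms, a hydrogen-oxygen bond forms, a carbon-hydrogen bond breaks and a carbon-oxygen bond breaks. In the steps of one class the same bonds change and the same ones share an atom; the members have at most 10 non-hydrogen atoms.

Now look at the one reactant, an alkene with two oxygens on the same carbon. That carbon is C5, and its double bond leads to an unlabelled methylene carbon. One oxygen on C5 is an unlabelled ether oxygen, which links C5 to the methyl carbon C3. H3 is one of the three hydrogens on C3. The other oxygen on C5 is O7, and O7 carries an amino nitrogen with two hydrogens. At the saddle point, the reacting atoms C3, H3, O7 and C5 form a ring of four atoms.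

Two molecules come out of the step. One is methyleneoxirane, with a new ring of three atoms made up of C3, C5 and the ether oxygen; C3 now bears two hydrogens. The other is hydroxylamine, in which O7 now bears the former H3 and keeps the amino nitrogen as its only other neighbour.

Measured from the minimum at the reactant end of the path, the two barriers share one level, B3LYP-D3(BJ)/def2-SVP, which also gave geometries and harmonic frequencies; the gas counts as ideal, 1 atm, 298.15 K; in this class one molecule passes through the saddle point. To reach a free energy of activation the electronic barrier is corrected for zero-point energy, for thermal enthalpy and, through minus the temperature times its change, for entropy. This step's barrier goes from 97.5 kcal/mol in electronic energy to 94.4 kcal/mol in free energy: by -3.1 kcal/mol. Counted over 34 of the class's steps, the correction has a median of -4.8 kcal/mol; the middle four fifths reach from -6.7 kcal/mol to -3.3 kcal/mol; the step told here lies over that range. A margin of 1.9 kcal/mol around the electronic barrier less 4.8 kcal/mol took in at least four in five of these steps: keep it for a further step. On this step the rule predicts 92.7 kcal/mol, the calculation finds 94.4 kcal/mol, 1.7 kcal/mol away, inside the margin; the margin is the greater distance from the median to an end of the range, so a step past the end nearer the median may still fall inside it.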